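In `C/[N:7]=[C:2](\C(F)(F)F)[O:8][c:6]1cccc(F)c1>>C[N:7]([C:2](C(F)(F)F)=[O:8])[c:6]1cccc(F)c1`, C6-N7 has to form and C6-O8 has to break. Here is how I read the drawing. On the left, C6 is a carbon of the fluorinated ring, and it is held by O8, which is bonded to C2. C2 also bears the trifluoromethyl group and is double-bonded to N7, and N7 carries the methyl group. On the right, the same ring carbon is bonded to N7, which now holds three groups: the methyl group, the ring and C2. The ring has walked from oxygen to nitrogen. In the same step O8-C2 rises to a double bond and C2-N7 drops to a single bond. Nothing comes in from outside and nothing leaves.

The step drawn here, read from left to right, is a Chapman rearrangement.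

I want two things from a calculation before I plan around this step. How high is the barrier for carrying that ring across? And how much does that figure depend on the level I read it at?

The saddle point and the minima on both sides were optimised at B3LYP-D3(BJ)/def2-SVP, and each other level below is a single point on those same structures. The level is B3LYP-D3(BJ)/def2-SVP in the gas phase, the energies are given in electronic energy and a barrier is counted from the reactant at its lowest located minimum, unless something else is named. The step from left to right comes with a barrier of 43.5 kcal/mol above the reactant at its lowest located minimum, in electronic energy at B3LYP-D3(BJ)/def2-SVP in the gas phase. Across the whole step the calculation finds a -21.0 kcal/mol reaction energy between the reactant and the product, each at its lowest located minimum, in electronic energy at B3LYP-D3(BJ)/def2-SVP in the gas phase.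

Those are my starting figures. The other levels come next, one name at a time, with the same structures underneath.

Take the level that shares its functional with the geometry's level and carries another basis set. That level gives a barrier of 43.4 kcal/mol above the reactant at its lowest located minimum, in electronic energy at B3LYP/6-31G(d)//B3LYP-D3(BJ)/def2-SVP in the gas phase. For the whole step it has a -17.7 kcal/mol reaction energy between the reactant and the product, each at its lowest located minimum, in electronic energy at B3LYP/6-31G(d)//B3LYP-D3(BJ)/def2-SVP in the gas phase. From B3LYP-D3(BJ)/def2-SVP to B3LYP/6-31G(d)//B3LYP-D3(BJ)/def2-SVP the barrier, counted from the reactant at its lowest located minimum, moves by 0.1 kcal/mol: the two values count as about the same; both barriers are in electronic energy in the gas phase.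

Next comes a different functional on a different basis set. The saddle point here carries a barrier of 41.5 kcal/mol above the reactant at its lowest located minimum, in electronic energy at PBE0-D3(BJ)/def2-TZVP//B3LYP-D3(BJ)/def2-SVP in the gas phase. Between the two ends of the step the calculation has a -20.7 kcal/mol reaction energy between the reactant and the product, each at its lowest located minimum, in electronic energy at PBE0-D3(BJ)/def2-TZVP//B3LYP-D3(BJ)/def2-SVP in the gas phase. From B3LYP-D3(BJ)/def2-SVP to PBE0-D3(BJ)/def2-TZVP//B3LYP-D3(BJ)/def2-SVP the barrier, counted from the reactant at its lowest located minimum, falls by 2.0 kcal/mol; both barriers are in electronic energy in the gas phase.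

The last name on my list is a third functional, on that same basis set. It assigns the step a barrier of 43.5 kcal/mol above the reactant at its lowest located minimum, in electronic energy at ωB97X-D/def2-TZVP//B3LYP-D3(BJ)/def2-SVP in the gas phase. The two ends of the step are separated by a -21.6 kcal/mol reaction energy between the reactant and the product, each at its lowest located minimum, in electronic energy at ωB97X-D/def2-TZVP//B3LYP-D3(BJ)/def2-SVP in the gas phase. From B3LYP-D3(BJ)/def2-SVP to ωB97X-D/def2-TZVP//B3LYP-D3(BJ)/def2-SVP the barrier, counted from the reactant at its lowest located minimum, moves by 0.0 kcal/mol: the two values count as about the same; both barriers are in electronic energy in the gas phase.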